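We start at the reactant end of the path and write the whole step on the board: `CC/[CH:2]=[N+:7](/C)[CH2-:1].C/[CH:9]=[CH:6]/OC(F)(F)F>>CC[C@@H:2]1[N:7](C)[CH2:1][C@H:9](C)[C@H:6]1OC(F)(F)F`.

As drawn, from left to right, this step is a 1,3-dipolar cycloaddition of an azomethine ylide to an alkene.

Let us walk along the left-hand molecule. C2 carries one hydrogen and the ethyl group, and a double bond joins it to N7. N7 carries a methyl group and the positive charge. C1 is a methylene end, and it carries the negative charge. Now the right-hand molecule, the alkene. C9 carries a methyl group, C6 carries an oxygen that bears the trifluoromethyl group, and a double bond joins C6 and C9.

Next we read the product. Two bonds form: C2-C6 and C1-C9. The product has a five-membered ring, with one nitrogen in it. Going round that ring from N7, we meet C1, then C9 with its methyl group, then C6 with its oxygen, then C2 with its ethyl group. C2-N7 drops to a single bond, and C6-C9 drops to a single bond. N7 carries no formal charge in the product, and neither does C1. This path runs through an exo transition state, with the methyl group on C9 as the reference.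

That is all the drawing gives us, and we now need two conventions on the board. Unless something else is named, an energy here is an electronic energy at B3LYP-D3(BJ)/def2-SVP in the gas phase and a barrier is counted from the complex of the two partners. Bond orders are Wiberg bond orders in the IAO basis and charges are IAO charges.

Where on the path does the transition state lie? 36% of the stretch of the path in which the bonds change lies before the transition state.

How far have the two forming bonds come there? At the transition state the two forming bonds stand, on average, at 22% of their change in bond order; under 40% counts as early and over 60% as late, so it is early; the per cent of the stretch measures something else, the place on the way.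

At that place we put our eyes on C2 and C6, and on C1 and C9: at 36% of the stretch of the path in which the bonds change, the electronic energy at B3LYP-D3(BJ)/def2-SVP in the gas phase is 4.9 kcal/mol above the complex of the two partners, with C2-C6 at 2.41 Å (bond order 0.24), C1-C9 at 2.54 Å (0.24).

How high is the barrier? The climb comes out as a barrier that comes to 4.9 kcal/mol above the complex of the two partners, in electronic energy at B3LYP-D3(BJ)/def2-SVP in the gas phase. Beside it we write a barrier that comes to 6.0 kcal/mol above the complex of the two partners, in electronic energy at ωB97M-V/def2-TZVP//B3LYP-D3(BJ)/def2-SVP in the gas phase.

Along the path the bonds change in one stage.

We stay with the pairs C2 and C6, C1 and C9, and move on along the path: at 96% of the stretch of the path in which the bonds change, the electronic energy at B3LYP-D3(BJ)/def2-SVP in the gas phase is 41.2 kcal/mol below the complex of the two partners, with C2-C6 at 1.71 Å (bond order 0.90), C1-C9 at 1.74 Å (0.91).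

From the point at 96% of that stretch the energy has 17.8 kcal/mol yet to fall to the minimum at the product end of the path. The step as a whole has a reaction energy that comes to -59.0 kcal/mol between the minima at the two ends of the path, in electronic energy at B3LYP-D3(BJ)/def2-SVP in the gas phase.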